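`[Pd+:3]([c:1]1cnc([nH]c1=O)-c1cc(OC(C)C)cc(c1)Oc1ccc(S(=O)(=O)C)cc1)(<-[OH:4][B-:6](O)([c:2]1cccs1)O)<-[P:5](C)(c1ccccc1)C`

A: Palladium Pd3 holds the ring carbon C1 of a pyrimidinone, and through the oxygen O4 it holds a boronate. `[Pd+:3]([c:1]1cnc([nH]c1=O)-c1cc(OC(C)C)cc(c1)Oc1ccc(S(=O)(=O)C)cc1)(<-[OH:4][B-:6](O)([c:2]1cccs1)O)<-[P:5](C)(c1ccccc1)C>>[Pd:3]([c:2]1cccs1)([c:1]1c(=O)[nH]c(nc1)-c1cc(OC(C)C)cc(c1)Oc1ccc(S(C)(=O)=O)cc1)(<-[OH:4][B:6](O)O)<-[P:5](c1ccccc1)(C)C`

B: Pd3 carries dimethylphenylphosphine through P5. The pyrimidinone carries, at the carbon between its ring nitrogens, a benzene ring with an isopropoxy group and an aryloxy group, and that aryloxy ring ends in a methylsulfonyl group.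

A: And on boron?

B: B6 holds O4, further hydroxy groups and the carbon C2 of a thienyl ring. In the final drawing B6 holds oxygens alone, and that boron species stays on the metal through O4, beside both carbon groups.

A: Which group travels, then?

B: C2 leaves B6 for Pd3. C2 belongs to the thienyl ring, and that ring comes along whole. The step is an aryl transfer from boron to palladium (a transmetalation).

A: Where do these geometries and energies come from?

B: OrbMol v2 (a neural network potential) supplied geometries and energies.

A: The drawing leaves one thing open: does the thienyl carbon reach the metal before the transfer begins?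

B: C2 already touches Pd3 at the start, though the drawing shows no bond between the two. At the saddle point Pd3-C2 reads 2.13 Å; it is 2.29 Å at the start and 2.02 Å at the end. C2-B6 is 1.66 Å at the start and 1.98 Å at the transition state.

A: Which groups stand across the metal from one another during the transfer?

B: Around Pd3, C2 faces P5 and O4 faces C1 at the transition state. The angle C1-Pd3-O4 passes from 177° at the start to 173° in the transition structure and to 176° at the end.

A: What happens at boron, the centre losing its carbon?

B: The total of the angles between the oxygens at B6 is 332° at the start, 342° in the transition state and 360° at the end.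

A: Do the other bonds to the metal take part?

B: Pd3-P5 moves from 2.22 Å at the start to 2.27 Å at the saddle and to 2.34 Å at the end. At the start Pd3-C1 is 1.98 Å, at the transition state 1.98 Å, at the end 1.97 Å.

A: And what was that model trained on?

B: The potential mimics ωB97M-V/def2-TZVPD.

A: What does the climb cost?

B: Numbers mean gas-phase electronic energy, measured from the starting minimum, where nothing else is named. The step has to pass an 8.1 kcal/mol barrier in electronic energy. One initial conformer lies behind the barrier. Thermal corrections give a free energy barrier of 7.9 kcal/mol at 298 K (low modes after Grimme).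

A: And the balance of the step?

B: Counted from the start, the final form is 5.4 kcal/mol lower in electronic energy. In free energy at 298 K the end lies at -6.1 kcal/mol against the start. The final form faces a barrier of 13.5 kcal/mol in electronic energy for the way back.

A: What does this walk leave out?

B: This is one step of the cycle, from a complex treated as formed.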